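The difluoromethyl member: `C[SiH:2](C)[O:9]/[C:8](C(F)(F)F)=[CH:4]\[C:3](C(F)F)=[O:7]>>C[SiH:2](C)[O:7]/[C:3](C(F)F)=[CH:4]\[C:8](C(F)(F)F)=[O:9]`. The 2-furyl member: `C[SiH:2](C)[O:9]/[C:8](C(F)(F)F)=[CH:4]\[C:3](c1ccco1)=[O:7]>>C[SiH:2](C)[O:7]/[C:3](c1ccco1)=[CH:4]\[C:8](C(F)(F)F)=[O:9]`.

Read from left to right, both reactions drawn here are of one class: each is a 1,5-shift of a silyl group between the two oxygens of a silyl enol ether of a 1,3-dicarbonyl compound.

Common to the difluoromethyl member and the 2-furyl member is a chain of three carbons, C3, C4 and C8, with an oxygen at each end: O7 on C3 and O9 on C8. In each reactant, C8 carries a trifluoromethyl group and is double-bonded to C4, which bears one hydrogen. O9 is bonded to Si2, the silicon of a dimethylsilyl group that also bears one hydrogen. C3 is a carbonyl carbon, double-bonded to O7. In both reactions, O7-Si2 forms and O9-Si2 breaks. C3-C4 rises to a double bond and C8-O9 rises to a double bond; O7-C3 drops to a single bond and C4-C8 drops to a single bond. The one group that differs stands on C3, an atom that neither gains nor loses a bond to a neighbour and is bonded directly to O7, the oxygen that receives Si2. The group therefore sits next to an atom that gains a bond. In the difluoromethyl member, it is a difluoromethyl group attached through its carbon. In the 2-furyl member, it is a five-membered ring of four carbons and one oxygen, attached through the ring carbon next to that oxygen. Each product is a silyl enol ether with the dimethylsilyl group on O7; C3, bearing the group that differs, is an alkene carbon, and C8, bearing the trifluoromethyl group, is a carbonyl carbon.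

A barrier means, for both members, the height above the reactant at its lowest located minimum; no structure is optimised anew for either level: the geometries are those of B3LYP-D3(BJ)/def2-SVP; no lower barrier is named where the two lie within 1.0 kcal/mol; every barrier below is an electronic energy in the gas phase. The barriers at B3LYP-D3(BJ)/def2-SVP are 11.0 kcal/mol for the difluoromethyl member and 8.6 kcal/mol for the 2-furyl member: the 2-furyl member has the lower one, by 2.4 kcal/mol. For the difluoromethyl member the barrier at B3LYP-D3(BJ)/def2-TZVP is 12.3 kcal/mol, for the 2-furyl member it is 9.5 kcal/mol; between the two lies a gap of 2.8 kcal/mol, the 2-furyl member being the lower. Going from B3LYP-D3(BJ)/def2-SVP to B3LYP-D3(BJ)/def2-TZVP, the barrier of the difluoromethyl member moves by +1.3 kcal/mol, that of the 2-furyl member by +0.9 kcal/mol: the gap (the 2-furyl member's barrier less the difluoromethyl member's) goes from -2.4 kcal/mol to -2.8 kcal/mol and so moves by 0.4 kcal/mol. For the 42 pairs counted in this class, which 51 reactions make up, a gap moves by 0.4 kcal/mol in the median where a barrier moves by 0.6 kcal/mol (sizes alone), and by 0.9 kcal/mol or less in eight pairs of ten; of the 16 pairs whose gap is called at B3LYP-D3(BJ)/def2-SVP, the order is kept at B3LYP-D3(BJ)/def2-TZVP by 14, turned round by none and too close to call for 2; this pair is among those counted. As for a further pair of this class, the gap at B3LYP-D3(BJ)/def2-TZVP is estimated as the gap at B3LYP-D3(BJ)/def2-SVP, plus or minus 0.9 kcal/mol in eight cases of ten; a barrier by itself moves by 0.6 kcal/mol in the median, more than a gap (0.4 kcal/mol) but less than twice as far; the 0.9 kcal/mol comes from the spread of the gaps' moves and holds nothing of the error of either level. This pair's gap moves by 0.4 kcal/mol, within the 0.9 kcal/mol that eight of ten keep; the order of the two holds, with the 2-furyl member the lower at B3LYP-D3(BJ)/def2-SVP as at B3LYP-D3(BJ)/def2-TZVP.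

How often such an estimate holds was counted on some computed cases of the class; for further cases it may hold less often.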